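At the reactant end of the path, before any bond has started to change, two partners stand side by side, and the step they enter is drawn as `[CH3:8][OH:1].CC(C)(OC(F)(F)F)[CH:2]=[O:6]>>[CH2:8]=[O:1].CC(C)(OC(F)(F)F)[CH2:2][OH:6]`. As drawn, from left to right, this step is an uncatalysed transfer of two hydrogens from an alcohol to a carbonyl group. The alcohol is methanol, `[CH3:8][OH:1]`: its carbon C8 carries three hydrogens, one of them H8, and its oxygen O1 carries H1. The carbonyl partner is an aldehyde, `CC(C)(OC(F)(F)F)[CH:2]=[O:6]`. Its carbonyl carbon C2 carries one hydrogen and is double-bonded to O6. The atom next to C2 is an unlabelled quaternary carbon, which bears two methyl groups and the oxygen of a trifluoromethoxy group. That oxygen links it to a carbon with three fluorine atoms, so the trifluoromethoxy group stands one carbon away from the reacting atom C2. O6 is bonded to C2 alone. On the methanol side, C8 bears hydrogens and O1, and O1 bears C8 and H1.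

Reading across the arrow, four bonds to hydrogen are at stake. H8 moves from carbon to carbon: the H8-C8 bond breaks and the H8-C2 bond forms. H1 moves from oxygen to oxygen: the O1-H1 bond breaks and the H1-O6 bond forms. Two further bonds change their order and remain in place as bonds. C8-O1 rises to a double bond, so the carbon and oxygen of methanol leave as formaldehyde, `[CH2:8]=[O:1]`. C2-O6 drops to a single bond, so the aldehyde becomes the primary alcohol `CC(C)(OC(F)(F)F)[CH2:2][OH:6]`. In that product C2 carries two hydrogens, the former H8 and the one it already had, and O6 carries the former H1. The quaternary carbon, its two methyl groups and the trifluoromethoxy group pass through unchanged, and none of their bonds stands among those that change. Counted over both sides, the drawn step exchanges one carbonyl group for another and one alcohol for another: the carbonyl group passes from C2-O6 to C8-O1, and the hydroxyl group from C8-O1 to C2-O6.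

At B3LYP-D3(BJ)/def2-SVP in the gas phase: electronic energies, counted from the complex of the two partners; a bond's progress is the share made of its change in Wiberg bond order between the path's two ends. The barrier comes to 27.5 kcal/mol, the reaction energy to +2.0 kcal/mol. The saddle point in numbers: H8-C2 1.32 Å (bond order 0.48), H1-O6 1.20 Å (bond order 0.43), H8-C8 1.36 Å (bond order 0.45) and O1-H1 1.18 Å (bond order 0.45). At the saddle point the four forming and breaking bonds have come 51% of their way on the mean; its class, 93 steps computed alike, has a median of 51%, with eight of ten from 48% to 53%: this step lies inside that span. Of these steps the half with a reaction energy of +5.8 kcal/mol or under has its saddle points at a median of 50%, the other half at 52%: in this class the bonds have come less far at the saddle points of the less uphill steps; this step is of the less uphill half. Beside two other classes computed alike, from the most downhill on, each with its median reaction energy and the median of how far the bonds have come at its saddle points: 281 steps of the kind a 1,3-dipolar cycloaddition of a nitrile imine to an alkene: -56.1 kcal/mol, 23%; 68 steps of the kind a [2+2] cycloaddition of two ketenes to a cyclobutane-1,3-dione: -27.8 kcal/mol, 39%; this step's own class, 93 steps: +5.8 kcal/mol, 51%. Eight of ten or more of the steps of this step's class keep within 3 points of its median; allow for as much on a next step of the class; less far the less uphill that next step is.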